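The reaction as drawn, `C=[C:6]1[O:1][C:2]1(CC)[CH2:7]N>>C=[C:6]([CH2:7]N)[C:2](CC)=[O:1]`, starts from an oxirane, a three-membered ring of C2, O1 and C6. A methylene group stands outside the ring, doubly bonded to C6, and C2 carries an ethyl group and the aminomethyl carbon C7. This step is classed by the bonds that change in it: a carbon-carbon bond forms, a carbon-carbon bond breaks, a carbon-oxygen bond breaks and a carbon-oxygen single bond becomes a double bond; the other members are steps that start from one molecule, taken from two public data sets and computed anew, that share this pattern. In the steps of one class the same bonds change and the same ones share an atom; the members have at most 10 non-hydrogen atoms. The reactant carries no formal charge, and the amino group on C7 is a primary one. Neither C2 nor C6 bears a hydrogen, whereas C7 bears two. O1 is bonded to the two ring carbons and to nothing else. Four neighbours surround C2: O1, C6, C7 and the ethyl group. C6 has three neighbours, O1, C2 and the methylene carbon, so C6 is the ring atom with room for a new single bond once O1 has left it. The drawing asks for two bonds to break, C7-C2 and C6-O1, and for one to form, C7-C6. The aminomethyl carbon thereby passes from C2 to the neighbouring carbon C6, and the loss of C6-O1 opens the ring. C2-O1 rises to a double bond. The product, `C=[C:6]([CH2:7]N)[C:2](=[O:1])CC`, is an open-chain enone in which C2 is a ketone carbon and C6 now bears the aminomethyl group on its alkene carbon. Counted from the minimum at the reactant end of the path: electronic energies, gas phase, geometries from B3LYP-D3(BJ)/def2-SVP throughout. Between B3LYP/def2-SVP and B3LYP-D3(BJ)/def2-SVP this step's barrier moves by -0.8 kcal/mol: from 62.8 kcal/mol to 62.0 kcal/mol. Of its class 107 steps are computed alike: for them that move has a median of -1.2 kcal/mol, and eight of ten lie between -2.2 kcal/mol and -0.3 kcal/mol: this step lies inside that span. For a next step of this class computed alike, add the class's median to its barrier at B3LYP/def2-SVP and allow 1.0 kcal/mol either way for the barrier at B3LYP-D3(BJ)/def2-SVP: in the class itself that held for eight of ten or more of the steps. If nothing is added, this step's barrier at B3LYP/def2-SVP is 0.8 kcal/mol off the one at B3LYP-D3(BJ)/def2-SVP; with the median added the sum reads 61.6 kcal/mol and misses by 0.4 kcal/mol: within the allowance. The 107 steps counted include this step.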